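Study notes on one step: `CC[C:8](=O)[N:5](C)/[CH:7]=[N:2]/c1cccc(C#N)c1>>CC[C:8](=O)[N:2](c1cccc(C#N)c1)/[CH:7]=[N:5]/C`.

The forecaster thought of the acyl group walking from one nitrogen to the other inside one molecule.

As drawn, from left to right, this step is a 1,3-shift of an acyl group between the two nitrogens of an amidine.

Before going on, here is what the drawing shows. In the reactant the carbonyl carbon C8 of the propanoyl group is bonded to N5, which also bears a methyl group and C7. C7 carries one hydrogen and a double bond to N2, and N2 bears the meta-cyanophenyl ring. In the product C8 is bonded to N2, and the double bond from C7 goes to N5, which keeps its methyl group. So C8-N2 forms and C8-N5 breaks, while N5-C7 rises to a double bond and C7-N2 drops to a single bond. Count the bonds at each nitrogen: N5 has three single bonds in the reactant and a double plus a single in the product, and N2 has the reverse. The ethyl chain and the cyano group are drawn alike on both sides, and neither side carries a formal charge.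

Back to the forecast. The forecaster pictured C8 partly bonded to both nitrogens at once, in a cyclic arrangement of C8, N5, C7 and N2. At the saddle point the carbonyl carbon should take on roughly tetrahedral character. The barrier would then stand above that of a simple bond rotation, and it should stay below the cost of a full dissociation into an ion pair. The forecaster reasoned that the carbonyl oxygen would help avoid that dissociation by accepting charge. The forecaster argued that the withdrawing cyano group would make N2 a weaker nucleophile toward C8 than N5 would be in the reverse direction. That should raise the forward barrier. The forecaster expected the two partial bonds to C8 to be nearly equal, with the forming C8-N2 a touch shorter than the breaking C8-N5. The forecaster concluded that the transition state would be central.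

Three questions for the calculation, then: how high is the barrier, how long are the two partial bonds to C8, and where does the saddle point lie between the ends of the path?

Height comes first. The setting, unless another is named: electronic energy, ωB97M-V/def2-TZVP//B3LYP-D3(BJ)/def2-SVP, the gas phase, with a barrier measured from the reactant at its lowest located minimum. The calculation gives a 40.5 kcal/mol barrier at ωB97M-V/def2-TZVP//B3LYP-D3(BJ)/def2-SVP in the gas phase, in electronic energy, above the reactant at its lowest located minimum. The blind forecast of 32.0 kcal/mol for the barrier in electronic energy above the reactant at its lowest located minimum at ωB97M-V/def2-TZVP//B3LYP-D3(BJ)/def2-SVP in the gas phase turned out 8.5 kcal/mol too low. Next comes a 5.0 kcal/mol reaction energy at ωB97M-V/def2-TZVP//B3LYP-D3(BJ)/def2-SVP in the gas phase, in electronic energy, between the reactant and the product, each at its lowest located minimum.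

Now the geometry. The saddle point has a single imaginary frequency of 306i cm-1. Of the stretching of the two forming and breaking bonds in the imaginary mode, C8-N5 makes up 56%. The breaking bond comes in as C8-N5 at 1.42 Å at the reactant end of the path, then stands as C8-N5 at 1.81 Å at the transition state. The forecast of 1.84 Å for C8-N5 turned out 0.03 Å too long, which counts as a hit. On the forming side the optimised structures have C8-N2 at 1.42 Å at the product end of the path, then, going back along the path, C8-N2 at 1.79 Å at the transition state. The forecast of 1.82 Å for C8-N2 turned out 0.03 Å too long, which counts as a hit. C8-N2 at the transition state, 1.79 Å, and C8-N5, 1.81 Å, are about the same.

That leaves the third question, and bond orders and charges are the tools for it. The charges are IAO charges and the bond orders are of Wiberg's kind, in the IAO basis, at B3LYP-D3(BJ)/def2-SVP. The two bonds to C8 stand at a bond order of 0.53 for C8-N2 at the transition state and a bond order of 0.51 for C8-N5. The bonds to C7 stand at a bond order of 1.54 for N5-C7 and a bond order of 1.36 for C7-N2.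

For the two nitrogens the path opens with -0.15 e on N5 at the reactant end of the path and -0.32 e on N2. They then carry -0.22 e on N5 at the transition state and -0.24 e on N2. The acyl carbon stands at 0.43 e on C8 at the reactant end of the path, then 0.45 e on C8 at the transition state.

Last, the progress of the bonds. C8-N2 has made 49% of its change in bond order, and C8-N5 has made 53% of its change in bond order. C8-N5 and C8-N2 are about equally far along at the transition state. The two forming and breaking bonds have made 51% of their change in bond order on average at the transition state. The blind forecast that the transition state would be central holds: the saddle point is central.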